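`CC1(C)C[C:4](C)(C)[C:2]1(N)[OH:7]`

Which bonds change when this four-membered ring, with an amino group and a hydroxyl group on one carbon, opens to an amide, and how far can I lean on the barrier of that step?

Good question; start with what sits on C2 in the step `CC1(C)C[C:4](C)(C)[C:2]1(N)[OH:7]>>CC(C)(C[CH:4](C)C)[C:2](N)=[O:7]`. What is called its class here: steps of two public data sets, computed anew, whose bonds form, break and change in order between the same elements and in the same pattern as this one's.

C2 carries an amino group and a hydroxyl group, and the hydroxyl group is made up of O7 and H7. C2 is also a member of the ring, so it has two ring neighbours. One of them is C4, which bears two methyl groups and holds no hydrogen as drawn. The other neighbour is an unlabelled carbon, which bears two methyl groups as well. A methylene carbon links that carbon to C4. The reactant is therefore a saturated carbon ring of four atoms with four methyl groups on it, and with the amino and hydroxyl groups sharing one ring carbon.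

Now the changes. C4-C2 breaks, so the ring opens. O7-H7 breaks as well. C4-H7 forms, so the hydrogen that stood on oxygen in the reactant stands on carbon in the product. C2-O7 rises to a double bond. At the saddle point C4, C2, O7 and H7 form a ring of four atoms.

The product is an open chain with a primary amide at one end, where C2 bears the amino group and a double bond to O7, and an isopropyl end at the other, where C4 bears the former H7.

On geometries from B3LYP-D3(BJ)/def2-SVP throughout: electronic energies in the gas phase, with barriers from the minimum at the reactant end of the path. From M06-2X/def2-TZVP to ωB97M-V/def2-TZVP this step's barrier goes from 58.2 kcal/mol to 57.4 kcal/mol: by -0.8 kcal/mol. The 194 steps of its class computed alike show -0.3 kcal/mol in the median for that change, eight of ten between -1.2 kcal/mol and 0.0 kcal/mol: this step lies inside that span. A small median move, -0.3 kcal/mol: what counts on a next step of this class computed alike is the allowance, 0.9 kcal/mol around the barrier at M06-2X/def2-TZVP with the median added: it held in eight of ten or more of these steps. On this step itself 58.2 kcal/mol with the median added gives 57.9 kcal/mol, 0.5 kcal/mol from the 57.4 kcal/mol at ωB97M-V/def2-TZVP: within that allowance; without the median added the miss is 0.8 kcal/mol; this step is itself among the 194 steps counted.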